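`[CH2:7]=[S+:8][O-:1].C[C:6](C)=[CH:4]C=O>>C[C:6]1(C)[O:1][S:8][CH2:7][C@H:4]1C=O`

`[CH2:7]=[S+:8][O-:1].C[C:6](C)=[CH:4]C(F)F>>C[C:6]1(C)[O:1][S:8][CH2:7][C@@H:4]1C(F)F`

The two reactions drawn here belong to one class: read from left to right, each is a 1,3-dipolar cycloaddition of a sulfine (a thiocarbonyl oxide) to an alkene.

The only thing that differs between these two drawings is the group on C4: a formyl group in the formyl member, a difluoromethyl group in the difluoromethyl member. That group sits directly on a reacting atom: C4 is one end of the alkene and takes on a new bond. The formyl group is a carbon holding one hydrogen and a double-bonded oxygen; the difluoromethyl group is a carbon holding one hydrogen and two fluorines. The sulfine partner is identical in both members: a methylene carbon, C7, double-bonded to sulfur, S8, which also holds oxygen, O1. Sulfur carries a formal plus charge and oxygen a formal minus charge. The alkene partner has its double bond between C4 and C6; C6 holds two methyl groups, and C4 holds one hydrogen beside the varied group. In both reactions two new bonds form: C7-C4 and O1-C6. C7-S8 drops to a single bond, and C4-C6 drops to a single bond. Each product is a five-membered ring, running O1, S8, C7, C4, C6 and back to O1, with the formal charges gone. In the product C6 holds the two methyl groups, and C4 holds the formyl group or the difluoromethyl group.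

For either member a barrier is the height above the separated molecules; one set of geometries, from B3LYP-D3(BJ)/def2-SVP, serves both levels; all barriers here are electronic energies in the gas phase; two barriers that lie 1.0 kcal/mol or less apart count as too close to call. At B3LYP-D3(BJ)/def2-SVP the barrier is 7.4 kcal/mol for the formyl member and 4.9 kcal/mol for the difluoromethyl member; between the two lies a gap of 2.5 kcal/mol, the difluoromethyl member being the lower. The formyl member comes to a barrier of 14.1 kcal/mol at B3LYP-D3(BJ)/def2-TZVP, the difluoromethyl member to one of 13.9 kcal/mol, a gap of 0.2 kcal/mol: too close to call. The barriers move by +6.7 kcal/mol for the formyl member and by +9.0 kcal/mol for the difluoromethyl member between B3LYP-D3(BJ)/def2-SVP and B3LYP-D3(BJ)/def2-TZVP; with its sign, as the difluoromethyl member's barrier less the formyl member's, the gap reads -2.5 kcal/mol and then -0.2 kcal/mol: a move of 2.3 kcal/mol. Taking the counted pairs of the class together, 436 pairs of 356 reactions, 9.1 kcal/mol is the median size of a barrier's move and 0.9 kcal/mol that of a gap's; eight of ten gaps move by 1.5 kcal/mol or less; the order that is called at B3LYP-D3(BJ)/def2-SVP, in 297 pairs, stands at B3LYP-D3(BJ)/def2-TZVP in 243, is turned round in none and is too close to call in 54; this pair is one of those counted. As for a further pair of this class, the gap at B3LYP-D3(BJ)/def2-SVP stands for the gap at B3LYP-D3(BJ)/def2-TZVP, give or take 1.5 kcal/mol in eight cases of ten; the barriers themselves move at least twice as far: 9.1 kcal/mol in the median against 0.9 kcal/mol; these numbers are on the change of level alone, not on how true either level is. This pair's own move of the gap, 2.3 kcal/mol, lies beyond the 1.5 kcal/mol of eight in ten; the difluoromethyl member has the lower barrier at B3LYP-D3(BJ)/def2-SVP; at B3LYP-D3(BJ)/def2-TZVP the two are too close to call.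

How often such an estimate holds was counted on some computed cases of the class; for further cases it may hold less often.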